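Bonds to make and break, read off `Cc1ccc(C(=O)[N:3]=[S@@:4](C)[CH2:1][CH3:6])cc1>>[CH2:6]=[CH2:1].Cc1ccc(C(=O)[NH:3][S:4]C)cc1`: H6-N3 forms, H6-C6 breaks, C1-S4 breaks. As drawn, from left to right, this step is a syn elimination of a sulfilimine over five centres, the nitrogen taking the beta hydrogen, giving an alkene and a sulfenamide.

The left side is one molecule, a sulfilimine. Its sulfur, S4, is drawn as a stereocentre with a methyl group and an ethyl group on it; C1 is the ethyl carbon bonded to S4, and C6 is the terminal methyl carbon, whose three hydrogens are alike as drawn, with H6 the one that moves. N3 carries no hydrogen in the reactant, and its link to S4 is drawn double. The acyl group on N3 is a para-methylbenzoyl group. Written as a chain, the reacting atoms run H6, C6, C1, S4, N3, so the new partner of H6 stands at the other end of that chain.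

The right side is two molecules. One is ethene, built from C6 and C1 alone: C6-C1 rises to a double bond, and both carbons are methylene ends. The other is the sulfenamide, an acylated nitrogen bearing H6, with its link to S4 drawn single. S4 has two neighbours in this product, and the stereo mark of the reactant is gone. No formal charge is drawn on any atom of either side.

A single level serves throughout, B3LYP-D3(BJ)/def2-SVP in the gas phase, for geometries and harmonic frequencies too; a reaction energy here is the product side's energy less the reactant side's, taken between the separate, relaxed molecules of the two sides; throughout this class one molecule becomes two. This step has an electronic reaction energy of 1.4 kcal/mol; with zero-point energy it stands at -1.2 kcal/mol: a correction of -2.6 kcal/mol. Zero-point energy is what vibrations hold even at absolute zero; where one molecule splits, some of its vibrations turn into translation and rotation of the two parts, which takes from the product side's zero-point energy. Across all classes, over 8,144 computed steps in which one molecule becomes two (none larger than 24 non-hydrogen atoms), -3.8 kcal/mol is the median correction, and from -5.0 kcal/mol to -2.4 kcal/mol lie four in five; without a class to go by, the estimate is the electronic reaction energy less 3.8 kcal/mol, give or take 1.4 kcal/mol. Within the class, over 39 counted steps, the correction has its median at -2.9 kcal/mol; -3.1 kcal/mol to -2.3 kcal/mol holds four of five; this step's own correction lies inside that range. The finer rule puts the reaction energy with zero-point energy of a further step of the class at its electronic reaction energy less 2.9 kcal/mol, margin 0.6 kcal/mol, as far as that range reaches from the median; neither margin says how accurate a reaction energy is at this level: each measures the spread of the correction. Here the rule by the count of molecules yields -2.4 kcal/mol and the calculation -1.2 kcal/mol: a gap of 1.2 kcal/mol, inside that rule's margin of 1.4 kcal/mol. With the class's median instead, 1.4 kcal/mol less 2.9 kcal/mol makes -1.5 kcal/mol, 0.3 kcal/mol away from the computed -1.2 kcal/mol, inside the class's margin of 0.6 kcal/mol; the nearer estimate is the class's. B3LYP-D3(BJ)/def2-SVP puts this step's electronic reaction energy too low: on the same geometries ωB97M-V/def2-TZVP gives +5.5 kcal/mol. With zero-point energy that makes +2.9 kcal/mol, which is uphill, not downhill.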